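Let us begin at the reactant end of the path, with the two molecules as drawn: `CO[Si:3]C.CC(C)[SiH:5](C)C>>CO[Si@H:3](C)[Si:5](C)(C)C(C)C`. As drawn, from left to right, this step is an insertion of a silylene into the Si-H bond of a hydrosilane.

Take the left-hand side one molecule at a time. In `CO[Si:3]C`, what does Si3 carry? Two groups: a methoxy group and a methyl group. In `CC(C)[SiH:5](C)C`, what does Si5 carry? Four: an isopropyl group, two methyl groups and H5.

Now read the right-hand side, `CO[Si@H:3](C)[Si:5](C)(C)C(C)C`. What does Si3 carry there? Four groups: its methoxy group, its methyl group, H5 and the silicon atom Si5. And Si5? It keeps its isopropyl group and both of its methyl groups, and its fourth neighbour is now Si3. So you can list the changes from the drawing alone. Si3-Si5 forms, Si3-H5 forms, and Si5-H5 breaks. That makes two new bonds, both ending on Si3, and one broken bond, at Si5. Every other bond in the drawing stays as it is, so these three are the only ones you need to watch.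

You need two conventions in hand for the walk along the path. The setting, unless another is named: electronic energy, B3LYP-D3(BJ)/def2-SVP, the gas phase, with a barrier measured from the complex of the two partners. Also, charges are IAO charges and bond orders are Wiberg bond orders in the IAO basis.

Three things are open: where the transition state lies, how high it stands, and how far the bonds have changed there. Here is a plain statement to carry with you. Along the path the bonds change in one stage.

Now keep your eye on Si3-Si5, Si3-H5 and Si5-H5, the three bonds from your list. In the calculation, 49% into the stretch of the path in which the bonds change, the electronic energy at B3LYP-D3(BJ)/def2-SVP in the gas phase stands at 8.5 kcal/mol above the complex of the two partners; Si3-Si5 is 2.62 Å long (bond order 0.34), Si3-H5 is 1.84 Å long (0.35), Si5-H5 is 1.58 Å long (0.58).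

Where does the transition state lie? The transition state lies at 69% of the stretch of the path in which the bonds change.

How high does it stand? The calculation gives a 12.0 kcal/mol barrier at B3LYP-D3(BJ)/def2-SVP in the gas phase, in electronic energy, above the complex of the two partners. Alongside it stands a 10.6 kcal/mol barrier at ωB97M-V/def2-TZVP//B3LYP-D3(BJ)/def2-SVP in the gas phase, in electronic energy, above the complex of the two partners.

How far have the three bonds changed at that point? The three forming and breaking bonds have made 58% of their change in bond order at the transition state, on average: by that measure (under 40% early, over 60% late) it is central; where it lies on the way, in per cent of the stretch, is another measure.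

Now return to Si5-H5, the one bond on your list that breaks, and to Si3-H5, the new bond to the same hydrogen. Then, in the calculation, 75% into the stretch of the path in which the bonds change, the electronic energy at B3LYP-D3(BJ)/def2-SVP in the gas phase stands at 11.7 kcal/mol above the complex of the two partners; Si3-Si5 is 2.40 Å long (bond order 0.68), Si3-H5 is 1.66 Å long (0.64), Si5-H5 is 1.85 Å long (0.27).

By the calculation, at 75% of that stretch the path is not yet at its end: the energy there lies 46.3 kcal/mol above the minimum at the product end of the path. The step as a whole has a -34.6 kcal/mol reaction energy at B3LYP-D3(BJ)/def2-SVP in the gas phase, in electronic energy, between the minima at the two ends of the path.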